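The bonds to be made and broken stand in the drawn step: `CO[C:1](=[CH2:8])[N-:5][N+:2]#[C:6]c1ccccc1F>>CO[C:1]1=[N:5][N:2]=[C:6](c2ccccc2F)[CH2:8]1`. One bond has to be made, C6-C8, and none is drawn as broken outright. C8 is the methylene end of the vinyl unit, and C6 is the carbon that bears the fluorophenyl ring. Around the new bond the drawing rearranges: N5-C1 rises to a double bond, C1-C8 drops to a single bond, and C6-N2 is drawn triple in the reactant and double in the product. The methoxy group stays on C1. The product contains a five-membered ring with two adjacent nitrogen atoms. As drawn, from left to right, this step is a 1,5-electrocyclisation of an N-vinyl nitrile imine.

How high is the climb to the saddle point, and how far does that number move with the kind of energy, the level of theory and the medium? Unless something else is named, barriers are counted from the reactant at its lowest located minimum and given in electronic energy, in the gas phase, at ωB97M-V/def2-TZVP//B3LYP-D3(BJ)/def2-SVP. On that count the calculation places the step at a barrier of 12.7 kcal/mol at ωB97M-V/def2-TZVP//B3LYP-D3(BJ)/def2-SVP in the gas phase, in electronic energy, above the reactant at its lowest located minimum.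

Vibrational terms enter next, and zero-point energy brings a barrier of 12.2 kcal/mol at ωB97M-V/def2-TZVP//B3LYP-D3(BJ)/def2-SVP in the gas phase, in electronic energy with zero-point energy, above the reactant at its lowest located minimum. The enthalpy of activation is the difference in heat content between the saddle point and the starting minimum, taken at constant pressure. For this step the enthalpy value is a barrier of 11.6 kcal/mol at ωB97M-V/def2-TZVP//B3LYP-D3(BJ)/def2-SVP in the gas phase, in enthalpy, above the reactant at its lowest located minimum. Free energy comes next, with a barrier of 13.4 kcal/mol at ωB97M-V/def2-TZVP//B3LYP-D3(BJ)/def2-SVP in the gas phase, in free energy (harmonic, 1 atm), above the reactant at its lowest located minimum. The low modes enter in a barrier of 12.9 kcal/mol at ωB97M-V/def2-TZVP//B3LYP-D3(BJ)/def2-SVP in the gas phase, in free energy (low modes after Grimme, 1 atm), above the reactant at its lowest located minimum. With the low-mode treatment and a change of standard state, the calculation has a barrier of 12.9 kcal/mol at ωB97M-V/def2-TZVP//B3LYP-D3(BJ)/def2-SVP in the gas phase, in free energy (low modes after Grimme, 1 M), above the reactant at its lowest located minimum.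

What happens when the structures stay put and the method changes? With the saddle point and the minima on both sides kept as optimised at B3LYP-D3(BJ)/def2-SVP, the barrier in electronic energy above the reactant at its lowest located minimum in the gas phase comes to 15.9 kcal/mol at B3LYP-D3(BJ)/def2-SVP, 15.0 kcal/mol at B3LYP/6-31G(d), 15.2 kcal/mol at B3LYP-D3(BJ)/def2-TZVP, 15.5 kcal/mol at ωB97X-D/def2-SVP and 12.7 kcal/mol at ωB97M-V/def2-TZVP.

Continuum media come last. The first pair concerns one solvent: going from the gas phase to a conductor-like polarizable continuum model of acetonitrile at B3LYP-D3(BJ)/def2-SVP, in electronic energy, moves the barrier, counted from the reactant at its lowest located minimum, by 0.3 kcal/mol: the two values count as about the same, and going from the gas phase to the SMD (solvation model based on density) continuum model of acetonitrile at B3LYP-D3(BJ)/def2-SVP, in electronic energy, moves the barrier, counted from the reactant at its lowest located minimum, by 0.2 kcal/mol: the two values count as about the same. The second pair concerns another: going from the gas phase to a conductor-like polarizable continuum model of toluene at B3LYP-D3(BJ)/def2-SVP, in electronic energy, moves the barrier, counted from the reactant at its lowest located minimum, by 0.2 kcal/mol: the two values count as about the same, and going from the gas phase to the SMD (solvation model based on density) continuum model of toluene at B3LYP-D3(BJ)/def2-SVP, in electronic energy, moves the barrier, counted from the reactant at its lowest located minimum, by 0.2 kcal/mol: the two values count as about the same.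

There remains the question of where the step leads, to the ring `COC1=NN=C(c2ccccc2F)C1`. The closure has a reaction energy of -46.8 kcal/mol at B3LYP-D3(BJ)/def2-SVP in the gas phase, in electronic energy, between the minima at the two ends of the path. The step shows a reaction energy of -58.2 kcal/mol at ωB97M-V/def2-TZVP//B3LYP-D3(BJ)/def2-SVP in the gas phase, in electronic energy, between the minima at the two ends of the path.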